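Question: how high is the barrier of this step, and how does that number depend on the starting point of the count and on the level of theory? In `COC[C:9](=[C:8]=[O:7])[C:4](C)=[O:6]`, C9 bears the ketene unit C8=O7, a methoxymethyl group and the acetyl carbon C4, which carries O6 and a methyl group. In `C[C:10]#[C:5]C`, each of the alkyne carbons C5 and C10 bears a methyl group. The full step is `COC[C:9](=[C:8]=[O:7])[C:4](C)=[O:6].C[C:10]#[C:5]C>>COC[c:9]1[c:8](=[O:7])[c:5](C)[c:10](C)[o:6][c:4]1C`. Two bonds form, O6-C10 and C8-C5. The step drawn here, read from left to right, is a [4+2] cycloaddition of an alpha-oxoketene with an alkyne to a 4H-pyran-4-one.

The forecaster reasoned that C8 was strongly electrophilic and that O6 was only a modest nucleophile. It argued that the methyl groups on the alkyne would help the carbon-carbon contact, but that a dialkyl alkyne was still unactivated. The forecaster thought that the alkyne would pay a larger distortion cost than an alkene because its triple bond had to bend at both ends. It concluded that the barrier would be real but accessible. The forecaster expected a strongly exothermic step because two pi bonds would give way to two sigma bonds and a conjugated ring would form.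

For the energies, the level is ωB97M-V/def2-TZVP//B3LYP-D3(BJ)/def2-SVP in the gas phase and the energies are given in electronic energy, unless something else is named; a barrier is counted from the separated molecules. The calculation finds a 21.1 kcal/mol barrier in electronic energy above the separated molecules at ωB97M-V/def2-TZVP//B3LYP-D3(BJ)/def2-SVP in the gas phase. The blind forecast of 24.0 kcal/mol for the barrier in electronic energy above the separated molecules at ωB97M-V/def2-TZVP//B3LYP-D3(BJ)/def2-SVP in the gas phase was 2.9 kcal/mol too high.

A second zero is the minimum at the reactant end of the path, the complex of the two partners. Counted from there, the same saddle point carries a 26.0 kcal/mol barrier in electronic energy above the complex of the two partners at ωB97M-V/def2-TZVP//B3LYP-D3(BJ)/def2-SVP in the gas phase. For the gap between the two zeros, counted from the complex of the two partners the barrier in electronic energy at B3LYP-D3(BJ)/def2-SVP in the gas phase is 6.1 kcal/mol higher than counted from the separated molecules. One caution: in a basis of this size each partner borrows the other's basis functions once the two are close, which lowers the complex and the transition state by a few kcal/mol against the separated molecules (basis-set superposition).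

The next question is the level of theory, with the geometries kept. Side by side, the barrier in electronic energy above the separated molecules in the gas phase, always with the saddle point and the minima on both sides as optimised at B3LYP-D3(BJ)/def2-SVP, comes to 14.4 kcal/mol at B3LYP-D3(BJ)/def2-SVP, 12.9 kcal/mol at B3LYP-D3(BJ)/6-31G(d), 18.6 kcal/mol at B3LYP-D3(BJ)/def2-TZVP, 16.8 kcal/mol at PBE0-D3(BJ)/def2-TZVP and 21.1 kcal/mol at ωB97M-V/def2-TZVP. Against the level of the geometries, going from B3LYP-D3(BJ)/def2-SVP to B3LYP-D3(BJ)/6-31G(d)//B3LYP-D3(BJ)/def2-SVP, in electronic energy in the gas phase, lowers the barrier, counted from the separated molecules, by 1.5 kcal/mol, and going from B3LYP-D3(BJ)/def2-SVP to B3LYP-D3(BJ)/def2-TZVP//B3LYP-D3(BJ)/def2-SVP, in electronic energy in the gas phase, raises the barrier, counted from the separated molecules, by 4.2 kcal/mol. Likewise, going from B3LYP-D3(BJ)/def2-SVP to PBE0-D3(BJ)/def2-TZVP//B3LYP-D3(BJ)/def2-SVP, in electronic energy in the gas phase, raises the barrier, counted from the separated molecules, by 2.4 kcal/mol.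

The continuum solvents come last. Going from the gas phase to a conductor-like polarizable continuum model of acetonitrile at B3LYP-D3(BJ)/def2-SVP, in electronic energy, raises the barrier, counted from the separated molecules, by 1.6 kcal/mol, and going from the gas phase to the SMD (solvation model based on density) continuum model of acetonitrile at B3LYP-D3(BJ)/def2-SVP, in electronic energy, raises the barrier, counted from the separated molecules, by 2.4 kcal/mol. For the other solvent, going from the gas phase to a conductor-like polarizable continuum model of toluene at B3LYP-D3(BJ)/def2-SVP, in electronic energy, moves the barrier, counted from the separated molecules, by 0.9 kcal/mol, which counts as about the same, and going from the gas phase to the SMD (solvation model based on density) continuum model of toluene at B3LYP-D3(BJ)/def2-SVP, in electronic energy, raises the barrier, counted from the separated molecules, by 1.6 kcal/mol.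

The step ends at `COCc1c(C)oc(C)c(C)c1=O`. The step has a reaction energy in electronic energy between the separate, relaxed molecules of the two sides at ωB97M-V/def2-TZVP//B3LYP-D3(BJ)/def2-SVP in the gas phase that comes to -57.0 kcal/mol. The path has a reaction energy in electronic energy between the minima at the two ends of the path at ωB97M-V/def2-TZVP//B3LYP-D3(BJ)/def2-SVP in the gas phase that comes to -52.1 kcal/mol. Its minima show a reaction energy in electronic energy between the minima at the two ends of the path at B3LYP-D3(BJ)/def2-SVP in the gas phase that comes to -56.2 kcal/mol. The blind forecast of -58.0 kcal/mol for the reaction energy in electronic energy between the separate, relaxed molecules of the two sides at ωB97M-V/def2-TZVP//B3LYP-D3(BJ)/def2-SVP in the gas phase was 1.0 kcal/mol too low, which counts as a hit.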